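How far along its path does the saddle point of the step `C/[CH:4]=[C:5](\F)C(=[OH+])[CH:9]=[CH2:2]>>C[C@@H:4]1[CH2:2][CH+:9]C(O)=[C:5]1F` lie, and where does that place it among the steps of its class?

One new carbon-carbon bond has to be made, C2-C4, and no bond has to be broken: C2-C9 drops to a single bond, and C5-C4 drops to a single bond. The reactant is an open-chain cation, its formal positive charge drawn on oxygen. Its chain runs C2, C9, the carbon that bears oxygen, C5, C4, which makes five carbons in a row, and a methyl group extends it at C4. The product is a five-membered carbocycle, its formal positive charge drawn on C9.

The step drawn here, read from left to right, is a Nazarov cyclisation.

The account of the step goes atom by atom. C2 is a methylene end: it carries two hydrogens and, in the reactant, is bonded only to C9. C9 carries one hydrogen and is attached to the carbon that bears oxygen. On the far side of that carbon stands C5, which carries a fluorine atom and is doubly bonded to C4. C4 carries one hydrogen and the methyl group. The two atoms joined in this step are thus C2, with hydrogens alone as its substituents, and C4, with the methyl group on it and the fluorine-bearing C5 next to it.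

In the product, C2 is a ring methylene between C4 and C9. C4 is a stereocentre, drawn with its configuration, and it bears the methyl group and one hydrogen. C9 keeps its one hydrogen. The carbon-oxygen double bond of the reactant is drawn as a single bond here, so the oxygen is now part of a hydroxyl group, and its carbon is doubly bonded to C5 within the ring. The fluorine atom stays on C5, next to C4 in the ring.

How far a bond has come means the share that it has made of its change in Wiberg bond order between the path's two ends; energies are electronic, at B3LYP-D3(BJ)/def2-SVP, in the gas phase, counted from the minimum at the reactant end of the path. The barrier comes to 19.2 kcal/mol, the reaction energy to -3.5 kcal/mol. The saddle point has C2-C4 at 2.14 Å (bond order 0.42). The 134 steps of its class, computed alike, have a median of 40% for how far the forming bond has come at the saddle point, and eight of ten lie between 33% and 50%; here it is 40%: this step lies inside that span. Cut in two at their median reaction energy, -5.8 kcal/mol, these steps part so: the half with the lower reaction energies has its saddle points at a median of 36%, the other half at 46%: in this class the bonds have come less far at the saddle points of the steps with the lower reaction energies; this step is of the half with the higher reaction energies. Taken class by class, 154 classes computed alike: the classes' saddle points lie at a median of 26% in the third with the most downhill median reaction energies (-108.0 kcal/mol to -35.0 kcal/mol), 39% in the middle third, 51% in the third at the uphill end (-10.0 kcal/mol to +38.3 kcal/mol); this step's class, at -5.8 kcal/mol, belongs to the last third; for related steps textbooks know this direction, the more downhill the earlier the saddle point, as the Hammond postulate. Within 10 points of the median of this step's class: there lie eight of ten or more of its steps, and so much a next step of the class has to allow for; less far the lower that next step's reaction energy.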